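`CCC[C:5]#[N+:8][S-:1].NC(=O)[CH:6]=[CH2:9]`

Structures first. C5 carries a propyl chain and is triple-bonded to N8, and N8 carries S1. In the other molecule, C6 carries the amide group and is double-bonded to C9, a bare methylene end. The reaction as drawn: `CCC[C:5]#[N+:8][S-:1].NC(=O)[CH:6]=[CH2:9]>>CCC[C:5]1=[N:8][S:1][CH2:9][C@@H:6]1C(N)=O`. C5-C6 forms and S1-C9 forms. C5-N8 goes from triple to double as drawn, and C6-C9 drops to a single bond. The product holds a five-membered ring. The step drawn here, read from left to right, is a 1,3-dipolar cycloaddition of a nitrile sulfide to an alkene.

From the structures one would expect an easy addition. The forecaster reasoned that the alkene would be electron-poor and the dipole electron-rich, so that the frontier orbital gap should be small. The propyl chain should be only mildly donating, and the amide group should be modestly withdrawing. The forecaster expected a low barrier from this. It also expected a strongly negative reaction energy. The forecaster reasoned that two pi bonds would be traded for two sigma bonds. The instability of the free nitrile sulfide should push the release of energy up further.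

Now the energies: barriers are counted from the separated molecules; unless something else is named they are given in electronic energy, in the gas phase, at ωB97M-V/def2-TZVP//B3LYP-D3(BJ)/def2-SVP. The bare count for this saddle point comes to a 2.7 kcal/mol barrier in electronic energy above the separated molecules at ωB97M-V/def2-TZVP//B3LYP-D3(BJ)/def2-SVP in the gas phase. On the height of this barrier, the blind forecast of 9.0 kcal/mol for the barrier in electronic energy above the separated molecules at ωB97M-V/def2-TZVP//B3LYP-D3(BJ)/def2-SVP in the gas phase came out 6.3 kcal/mol too high.

Next on the ladder, zero-point energy enters with a 4.3 kcal/mol barrier in electronic energy with zero-point energy above the separated molecules at ωB97M-V/def2-TZVP//B3LYP-D3(BJ)/def2-SVP in the gas phase. Enthalpy brings a 3.5 kcal/mol barrier in enthalpy above the separated molecules at ωB97M-V/def2-TZVP//B3LYP-D3(BJ)/def2-SVP in the gas phase. Free energy brings a 17.7 kcal/mol barrier in free energy (harmonic, 1 atm) above the separated molecules at ωB97M-V/def2-TZVP//B3LYP-D3(BJ)/def2-SVP in the gas phase. For the shift itself, going from electronic energy to free energy (harmonic, 1 atm) at B3LYP-D3(BJ)/def2-SVP in the gas phase raises the barrier, counted from the separated molecules, by 15.0 kcal/mol.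

The treatment of low modes after Grimme places each vibration's entropy between that of a harmonic oscillator and that of a free rotor, closer to the rotor the softer the vibration, while zero-point energy and enthalpy stay harmonic. That treatment yields an 18.2 kcal/mol barrier in free energy (low modes after Grimme, 1 atm) above the separated molecules at ωB97M-V/def2-TZVP//B3LYP-D3(BJ)/def2-SVP in the gas phase. Changing the standard state gives a 15.8 kcal/mol barrier in free energy (harmonic, 1 M) above the separated molecules at ωB97M-V/def2-TZVP//B3LYP-D3(BJ)/def2-SVP in the gas phase and a 16.3 kcal/mol barrier in free energy (low modes after Grimme, 1 M) above the separated molecules at ωB97M-V/def2-TZVP//B3LYP-D3(BJ)/def2-SVP in the gas phase.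

The same saddle point also stands at a 13.1 kcal/mol barrier in electronic energy above the complex of the two partners at ωB97M-V/def2-TZVP//B3LYP-D3(BJ)/def2-SVP in the gas phase. Zero-point energy gives a 13.2 kcal/mol barrier in electronic energy with zero-point energy above the complex of the two partners at ωB97M-V/def2-TZVP//B3LYP-D3(BJ)/def2-SVP in the gas phase, and enthalpy gives a 12.3 kcal/mol barrier in enthalpy above the complex of the two partners at ωB97M-V/def2-TZVP//B3LYP-D3(BJ)/def2-SVP in the gas phase. The free-energy count from the complex shows a 14.6 kcal/mol barrier in free energy (harmonic, 1 atm) above the complex of the two partners at ωB97M-V/def2-TZVP//B3LYP-D3(BJ)/def2-SVP in the gas phase. With the low modes treated after Grimme, it shows a 14.4 kcal/mol barrier in free energy (low modes after Grimme, 1 atm) above the complex of the two partners at ωB97M-V/def2-TZVP//B3LYP-D3(BJ)/def2-SVP in the gas phase.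

Last, where the step leads. The step delivers a reaction energy in electronic energy between the separate, relaxed molecules of the two sides at ωB97M-V/def2-TZVP//B3LYP-D3(BJ)/def2-SVP in the gas phase that comes to -50.0 kcal/mol. The blind forecast of -52.0 kcal/mol for the reaction energy in electronic energy between the separate, relaxed molecules of the two sides at ωB97M-V/def2-TZVP//B3LYP-D3(BJ)/def2-SVP in the gas phase came out 2.0 kcal/mol too low, which counts as a hit. The path shows a reaction energy in electronic energy between the minima at the two ends of the path at ωB97M-V/def2-TZVP//B3LYP-D3(BJ)/def2-SVP in the gas phase that comes to -39.6 kcal/mol. The geometry level shows a reaction energy in electronic energy between the minima at the two ends of the path at B3LYP-D3(BJ)/def2-SVP in the gas phase that comes to -30.8 kcal/mol.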